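What a forecaster could see in this case was limited to the structures, the bonds that change, the level of theory and the medium; what it could not see was any number from the calculation. Energies, lengths and charges were all closed to it. The reaction as drawn is `C[C:9]#[N+:2][CH2-:4].CS[C:7](C)=[CH2:1]>>CS[C@:7]1(C)[C:9](C)=[N:2][CH2:4][CH2:1]1`. As drawn, from left to right, this step is a 1,3-dipolar cycloaddition of a nitrile ylide to an alkene. Partner A is `[CH2-:4][N+:2]#[C:9]C`, which bears N2, C4 and C9, and partner B is `[CH2:1]=[C:7](C)SC`, which bears C1 and C7.

In partner A, N2 carries the formal positive charge and stands between C9, which bears a methyl group, and C4, a methylene end with the formal negative charge. In partner B, C7 bears a methyl group and a methylthio group, and C1 is a methylene end joined to C7 by a double bond. Two bonds form, C9-C7 and C4-C1. The product is a five-membered ring of C7, C9, N2, C4 and C1, in which C7 keeps its methyl and methylthio groups and C9 is doubly bonded to N2. In the same step, C7-C1 drops to a single bond. Three questions arise from these structures: how high the barrier is, how long the two new bonds are at the transition state, and what that transition state looks like.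

The forecaster reasoned that C4 would be strongly nucleophilic. It thought that the sulfur lone pair would polarize the alkene. It reasoned that C1 would be the electron-rich and open terminus and that C7 would best stabilize positive character. On this reading C4-C1 was expected to be relatively short at the transition state. C9-C7 was expected to be noticeably longer because C7 would become a quaternary carbon and C9 would have little to gain from an electron-rich partner. The forecaster judged that both partners were electron-rich, so the frontier-orbital match should be less than ideal. That mismatch was expected to hold the barrier up. The forecaster reasoned that the reactivity of nitrile ylides and a strongly exothermic ring closure would keep the transition state early and the barrier in check.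

The calculated structures take up these questions in turn. The path runs in one stage. The optimised transition state has C9-C7 measuring 2.43 Å at the transition state. The forecast of 2.55 Å for C9-C7 came out 0.12 Å too long, which counts as a hit. The other new bond comes in with C4-C1 measuring 2.49 Å. The forecast of 2.25 Å for C4-C1 came out 0.24 Å too short. Set side by side, C9-C7 at the transition state, 2.43 Å, is shorter than C4-C1, 2.49 Å. The forecast that C9-C7 would be noticeably longer than C4-C1 does not hold. For scale, the finished ring has C9-C7 measuring 1.54 Å at the product end of the path and C4-C1 measuring 1.54 Å.

Lengths alone leave open how the transition state looks, and the bond orders come next. Charges are IAO charges and bond orders are Wiberg bond orders in the IAO basis, at B3LYP-D3(BJ)/def2-SVP. The two new bonds stand at a C9-C7 bond order of 0.21 at the transition state and a C4-C1 bond order of 0.24. C9-C7 has covered 21% of the way to its product bond order, and C4-C1 has covered 25% of the way to its product bond order. On average the two forming bonds stand at 23% of their change in bond order. The blind forecast that the transition state would be early holds: the transition state is early. C4-C1 and C9-C7 are about equally far along at the transition state. Two bonds present in the partners from the outset carry computed orders of their own, and the transition state has a C7-C1 bond order of 1.67 at the transition state and a C4-N2 bond order of 1.43. Between the partners, partner A has given up 0.14 e of charge at the transition state, and partner B has taken up 0.14 e of charge at the transition state. Two orbital pairings connect the partners, and the gap from the HOMO of partner B to the LUMO of partner A at B3LYP-D3(BJ)/def2-SVP, 5.7 eV, is larger than the gap from the HOMO of partner A to the LUMO of partner B at B3LYP-D3(BJ)/def2-SVP, 5.4 eV.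

That leaves the energies. Here energies are given in electronic energy at ωB97M-V/def2-TZVP//B3LYP-D3(BJ)/def2-SVP in the gas phase, unless something else is named, and a barrier is counted from the complex of the two partners. Each partner must change shape to reach the transition state, and the electronic distortion energy of partner B at B3LYP-D3(BJ)/def2-SVP in the gas phase, 6.1 kcal/mol, is smaller than that of partner A, 10.5 kcal/mol. The two distorted partners then meet with an electronic interaction energy of -14.2 kcal/mol between the two distorted partners at the transition state at B3LYP-D3(BJ)/def2-SVP in the gas phase. Across the whole step the calculation arrives at a reaction energy in electronic energy between the minima at the two ends of the path at ωB97M-V/def2-TZVP//B3LYP-D3(BJ)/def2-SVP in the gas phase that comes to -71.3 kcal/mol. Counted from the separated molecules, the step has a 2.5 kcal/mol barrier in electronic energy above the separated molecules at B3LYP-D3(BJ)/def2-SVP in the gas phase. Counted from the complex, the step has an 11.3 kcal/mol barrier in electronic energy above the complex of the two partners at ωB97M-V/def2-TZVP//B3LYP-D3(BJ)/def2-SVP in the gas phase. The blind forecast of 13.0 kcal/mol for the barrier in electronic energy above the complex of the two partners at ωB97M-V/def2-TZVP//B3LYP-D3(BJ)/def2-SVP in the gas phase came out 1.7 kcal/mol too high, which counts as a hit.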